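Look at the two molecules as drawn: `C=C[N:2]=[N+:6]=[N-:4].COC[CH:8]=[CH2:9]>>C=C[N:2]1[N:6]=[N:4][CH2:9][C@@H:8]1COC`. On the left you have a chain of three nitrogens, N2, N6 and N4, and N2 carries a vinyl group. On the right of the plus sign stands allyl methyl ether, with its alkene carbons labelled C8 and C9. C8 bears a hydrogen and a methoxymethyl group, and C9 is a methylene end. What about formal charges? N6 carries the positive one and N4 the negative one, while N2 carries none. The step drawn here, read from left to right, is a 1,3-dipolar cycloaddition of an azide to an alkene.

Which atoms join? You can read that off the labels. N2, the nitrogen with the vinyl group, bonds to C8, the carbon with the methoxymethyl group, and N2-C8 forms. N4, the terminal nitrogen, bonds to the methylene end, and N4-C9 forms. So two bonds form, and the drawing shows none breaking. Neither the vinyl group nor the methoxymethyl group changes a bond of its own in the drawing.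

What becomes of the multiple bonds? N2-N6 drops to a single bond. C8-C9 drops to a single bond as well. N6-N4 is drawn double on both sides of the arrow.

And what do you have on the right of the arrow? You have a new ring of five atoms, N2, N6, N4, C9 and C8, with no formal charges left in it. N2 now bears the vinyl group and two ring bonds, and N4 now bears C9. C8 keeps its hydrogen and its methoxymethyl group, and it is drawn as a stereocentre with one configuration.

Barriers from the separated molecules, in electronic energy, in the gas phase, on geometries optimised at B3LYP-D3(BJ)/def2-SVP. Between B3LYP/def2-SVP and B3LYP-D3(BJ)/def2-SVP this step's barrier moves by -6.2 kcal/mol: from 20.5 kcal/mol to 14.3 kcal/mol. The class's own record, 443 steps computed alike: a median move of -7.8 kcal/mol, eight of ten from -9.4 kcal/mol to -6.3 kcal/mol: this step lies over the upper end of that span. The barrier at B3LYP/def2-SVP with the class's median added came within 1.6 kcal/mol of the barrier at B3LYP-D3(BJ)/def2-SVP in eight of ten or more of these steps: allow for as much on a next step of the class. This step's own sum, 12.7 kcal/mol, misses its barrier at B3LYP-D3(BJ)/def2-SVP by 1.6 kcal/mol: within the allowance.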